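Read the groups off the drawing, on and next to the reacting atoms: `CC[C:4](=[C:2]=[O:8])[C:7](C)=[O:10].CO[C:3]#[CH:6]>>CC[c:4]1[c:2](=[O:8])[cH:6][c:3](OC)[o:10][c:7]1C`. As drawn, from left to right, this step is a [4+2] cycloaddition of an alpha-oxoketene with an alkyne to a 4H-pyran-4-one. What stands on the left? In `CC[C:4](=[C:2]=[O:8])[C:7](C)=[O:10]` a ketene unit runs from O8 through C2 to C4, with double bonds O8 to C2 and C2 to C4. C4 bears an ethyl group and is joined to C7, the carbon of an acetyl group, which has a methyl group and the carbonyl oxygen O10. And its partner? `CO[C:3]#[CH:6]` is a terminal alkyne: C3 bears a methoxy group, C6 bears a hydrogen, and a triple bond joins the two. On the right you have `CC[c:4]1[c:7](C)[o:10][c:3](OC)[cH:6][c:2]1=[O:8]`, with a six-membered ring of C4, C2, C6, C3, O10 and C7. Which bonds are new? Two bonds form: O10-C3 and C2-C6. Which are gone? As drawn, none breaks. C4-C2 drops to a single bond, O10-C7 drops to a single bond, and C7-C4 rises to a double bond. C3-C6, triple on the left, is a double bond on the right. In the product C3 bears two oxygens, O10 and that of the methoxy group, and C6 is the one ring carbon with a hydrogen.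

The comparison is of electronic energies in the gas phase; by reaction energy is meant the difference between the separate, relaxed molecules of the two sides; the geometries come from B3LYP-D3(BJ)/def2-SVP and stay the same at both levels. This step's reaction energy reads -71.0 kcal/mol at B3LYP/def2-SVP and -77.2 kcal/mol at B3LYP-D3(BJ)/def2-SVP, a shift of -6.2 kcal/mol. For this class (277 counted steps), the median shift is -6.0 kcal/mol, with eight of ten between -7.2 kcal/mol and -4.8 kcal/mol; this step is among those counted and lies inside that span. Given a further step of the class, the class's rule gives its reaction energy at B3LYP-D3(BJ)/def2-SVP as the one at B3LYP/def2-SVP less 6.0 kcal/mol, give or take 1.2 kcal/mol, as far as that span reaches from the median; such a margin covers the move from one level to the other and says nothing of the error left at the second. Applied to this step, the rule turns -71.0 kcal/mol into -77.0 kcal/mol (less 6.0 kcal/mol); the value computed at B3LYP-D3(BJ)/def2-SVP is -77.2 kcal/mol, a gap of 0.2 kcal/mol, inside the margin.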